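`O=[C:1]1[CH:6]=[C:9](C(F)(F)F)[C@H:8]1c1ccco1`

The one bond to be broken is C1-C8, between two labelled carbons of `O=[C:1]1[CH:6]=[C:9](C(F)(F)F)[C@H:8]1c1ccco1>>O=[C:1]=[CH:6]/[C:9](C(F)(F)F)=[CH:8]\c1ccco1`. The step drawn here, read from left to right, is an electrocyclic ring opening of a cyclobutenone to a vinylketene. The reactant holds a four-membered ring of carbon atoms, with C1 joined to C6, C6 to C9, C9 to C8, and C8 to C1. C1 is the carbonyl carbon: it is double-bonded to the oxygen atom and singly bonded to C6 and C8. C6 carries one hydrogen and shares the one carbon-carbon double bond of the four-membered ring with C9. C9 bears the trifluoromethyl group. C8 is the saturated carbon of that ring and the stereocentre of the molecule; it carries one hydrogen and a furan ring, attached through the furan carbon next to the furan oxygen. None of the bonds of the furan ring or of the trifluoromethyl group stands among those that change. One bond breaks: C1-C8, the bond between the carbonyl carbon and the carbon bearing the furan ring. The four-membered ring opens there. C1-C6 rises to a double bond, C9-C8 rises to a double bond, and C6-C9 drops to a single bond. In the open-chain product, C1 bears two double bonds, one to the oxygen atom and one to C6, while C8 is an alkene carbon bearing its hydrogen and the furan ring. Barriers from the minimum at the reactant end of the path, in electronic energy, in the gas phase, on geometries optimised at B3LYP-D3(BJ)/def2-SVP. -1.6 kcal/mol: by so much this step's barrier moves from B3LYP-D3(BJ)/def2-SVP, 24.6 kcal/mol, to B3LYP-D3(BJ)/def2-TZVP, 23.0 kcal/mol. In its class, 95 steps computed alike, the same change comes to -1.4 kcal/mol in the median and to between -1.9 kcal/mol and -1.1 kcal/mol in eight of ten: this step lies inside that span. In eight of ten or more of these steps the class's median, added to the barrier at B3LYP-D3(BJ)/def2-SVP, gave the barrier at B3LYP-D3(BJ)/def2-TZVP to within 0.5 kcal/mol: on a next step of the class computed alike allow for that much. On this step itself 24.6 kcal/mol with the median added gives 23.2 kcal/mol, 0.2 kcal/mol from the 23.0 kcal/mol at B3LYP-D3(BJ)/def2-TZVP: within that allowance; taken as it is, the barrier at B3LYP-D3(BJ)/def2-SVP misses that at B3LYP-D3(BJ)/def2-TZVP by 1.6 kcal/mol; this step is itself among the 95 steps counted.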